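The forecaster thought that a polarized carbonyl should not form its two new bonds in step. The structures behind that thought are those of the reaction `C/[CH:6]=[CH:1]/[CH:4]=[CH:5]/Cl.Clc1ccccc1[CH:3]=[O:8]>>C[C@H:6]1[CH:1]=[CH:4][C@@H:5](Cl)[O:8][C@@H:3]1c1ccccc1Cl`. The step drawn here, read from left to right, is a hetero-Diels-Alder reaction of a diene with a heterodienophile. Partner A is `C/[CH:6]=[CH:1]/[CH:4]=[CH:5]/Cl`, which bears C1, C4, C5 and C6, and partner B is `[O:8]=[CH:3]c1ccccc1Cl`, which bears C3 and O8. Two bonds form, C6-C3 and C5-O8. The product ring holds six atoms, namely O8, C3, C6, C1, C4 and C5, with the chlorine on C5, the methyl group on C6 and the chlorinated aryl ring on C3. C1-C4 rises to a double bond, while C6-C1, C4-C5 and C3-O8 drop to single bonds.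

The forecaster reasoned that C3 would be the electrophilic end and would engage C6 first. The methyl group on C6 was thought to help that contact, probably mistakenly, since a methyl there tends to direct an electrophile to the far end of the diene. Positive charge should then gather at C5 as C6-C3 developed, and the chlorine on C5 should stabilize it by lone-pair donation. O8 would then need no great advance toward C5 at the saddle point. The forecaster expected a strongly asynchronous transition state, with C6-C3 considerably shorter than C5-O8. It reasoned that the aldehyde would be only moderately electrophilic and that the diene would lose its conjugation, and both should weigh on the barrier. With one bond advanced and the other only beginning, the forecaster judged the transition state to be central along the path overall.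

The optimised saddle point has C6-C3 at 2.10 Å at the transition state. The forecast of 2.05 Å for C6-C3 came out 0.05 Å too short, which counts as a hit. For the carbon-oxygen bond, the same structure has C5-O8 at 1.92 Å; the forecast of 2.55 Å for C5-O8 came out 0.63 Å too long. The finished ring has C6-C3 at 1.54 Å at the product end of the path and C5-O8 at 1.37 Å.

Bond orders are Wiberg bond orders in the IAO basis and charges are IAO charges. How far have the two new bonds come? The bond order of C6-C3 at the transition state, 0.45, and that of C5-O8, 0.42, are about the same. C6-C3 stands at 46% of its change in bond order at the transition state, and C5-O8 stands at 40% of its change in bond order. The transition state is thus less asynchronous than forecast, and the guess that C6-C3 would be shorter than C5-O8 does not hold. The two forming bonds have made 43% of their change in bond order on average. The blind forecast that the transition state would be central holds: the transition state is central.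

The chain of partner A carries a bond order of 1.48 for C1-C4 at the transition state, a bond order of 1.35 for C6-C1 and a bond order of 1.35 for C4-C5. Partner B has a bond order of 1.36 for C3-O8. Among the frontier orbitals of the two partners, the gap from the HOMO of partner A to the LUMO of partner B at B3LYP-D3(BJ)/def2-SVP, 4.0 eV, is smaller than the gap from the HOMO of partner B to the LUMO of partner A at B3LYP-D3(BJ)/def2-SVP, 6.2 eV. Between the partners, partner A has given up 0.23 e of charge at the transition state, and partner B has taken up 0.23 e of charge at the transition state.

The energies remain. What follows is electronic energy at B3LYP-D3(BJ)/def2-SVP in the gas phase, with each barrier counted from the separated molecules, wherever nothing else is named. This step's numbers are for its exo transition state, which lies above the endo one. For the whole step the calculation has a reaction energy that comes to -27.2 kcal/mol in electronic energy between the separate, relaxed molecules of the two sides at B3LYP-D3(BJ)/def2-SVP in the gas phase. For the climb to the saddle point, the barrier in electronic energy above the separated molecules in the gas phase, always with the saddle point and the minima on both sides as optimised at B3LYP-D3(BJ)/def2-SVP, comes to 21.1 kcal/mol at B3LYP-D3(BJ)/def2-SVP, 21.1 kcal/mol at B3LYP-D3(BJ)/6-31G(d), 21.7 kcal/mol at PBE0-D3(BJ)/def2-TZVP and 25.8 kcal/mol at ωB97M-V/def2-TZVP. At B3LYP-D3(BJ)/def2-SVP, in electronic energy, the SMD (solvation model based on density) continuum model of acetonitrile in place of the gas phase raises the barrier, counted from the separated molecules, by 1.2 kcal/mol. At B3LYP-D3(BJ)/def2-SVP, in electronic energy, the SMD (solvation model based on density) continuum model of toluene in place of the gas phase raises the barrier, counted from the separated molecules, by 1.5 kcal/mol. Taken apart into distortion and interaction, the 29.2 kcal/mol of electronic energy to distort partner A, the 14.7 kcal/mol of electronic energy to distort partner B and the electronic interaction energy of -22.8 kcal/mol between them add up to the barrier of 21.1 kcal/mol in electronic energy above the separated molecules at B3LYP-D3(BJ)/def2-SVP in the gas phase. The blind forecast of 27.0 kcal/mol for the barrier in electronic energy above the separated molecules at B3LYP-D3(BJ)/def2-SVP in the gas phase came out 5.9 kcal/mol too high.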